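Let us start at the board with two drawings, `CC(C)(N)[CH:10]=[O:3].O=[CH:1]O>>CC(C)(N)[CH2:10][O:3][C:1](=O)O` and `[H]/N=[CH:12]\[O:4]C.C[C:8]#[N:11]>>[H]/N=[CH:12]\[N:11]=[C:8](\C)[O:4]C`. How do the barrier for formic acid adding to the amino aldehyde and the barrier for acetonitrile inserting into the methoxy imine stand to each other, first in electronic energy and then in free energy?

We take the structures in turn, beginning with the first reaction. Its aldehyde carbon C10 carries one hydrogen, a double bond to the oxygen O3, and a link to a carbon that bears an amino group and two methyl groups. That amino group and those methyl groups stand unchanged on both sides of the arrow. The partner is formic acid, whose carbon C1 holds a carbonyl oxygen, a hydroxyl group and the hydrogen H1.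

Now we follow the atoms. H1 leaves C1, and C1-H1 breaks. H1 arrives on C10, where C10-H1 forms. C1 bonds to the aldehyde oxygen O3, and C1-O3 forms in the same step. C10-O3 drops to a single bond. What stands at the end of the arrow is new: C10 carries two hydrogens and O3, and O3 links it to C1. C1 bears three oxygens: O3, the carbonyl oxygen and the hydroxyl group. The aldehyde has gone, and in its place we read an ester of carbonic acid with an amino alcohol. The reacting atoms C10, O3, C1 and H1 form a ring of four atoms in the transition state.

Now the second reaction. Its imine carbon C12 carries one hydrogen, a double bond to a nitrogen with a hydrogen of its own, and the oxygen O4 of a methoxy group. The partner is acetonitrile, with a methyl group on the nitrile carbon C8 and a triple bond from C8 to the nitrogen N11.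

Again we follow the atoms. O4 leaves C12, and C12-O4 breaks. O4 lands on C8, where C8-O4 forms. N11 binds to C12, and C12-N11 forms in the same step. C8-N11 drops to a double bond. At the end of the arrow C12 still holds its hydrogen and its imine nitrogen, with N11 in the place of O4. C8 carries the methyl group, the methoxy group and a double bond to N11. The drawing now reads as an open chain running from the imine nitrogen through C12 and N11 to C8, with two carbon-nitrogen double bonds along it. The nitrile has gone. The reacting atoms C12, N11, C8 and O4 form a ring of four atoms in the transition state.

Side by side on the board, in the first reaction a hydrogen is among the atoms whose bonds form or break, in the second reaction none is; both start from two molecules and end as one; the two are paired because their electronic barriers lie within 5.0 kcal/mol, their heavy atoms within three, they share no molecule and are not of one class.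

Let us look at the drawings once more. Each reaction takes a bond out of one partner and spreads its two ends across a multiple bond of the other. In each drawing two bonds form and one breaks. The multiple bond is a carbonyl double bond on the aldehyde's side and a nitrile triple bond on the acetonitrile side. The atom that crosses from carbon to carbon in the aldehyde's reaction is H1. The atom that crosses from carbon to carbon in the nitrile's reaction is O4, and it brings its methyl group along. No molecule on the board holds a ring, and none carries a formal charge. The end groups differ as well: the aldehyde's product keeps its amino group and holds a hydroxyl group on the new carbonyl carbon, while the nitrile's product keeps a hydrogen on its imine nitrogen. Each reaction is drawn as one step from the left of its arrow to the right, through the ring of reacting atoms we have named.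

All barriers here stand at ωB97M-V/def2-TZVP on geometries from B3LYP-D3(BJ)/def2-SVP in the gas phase; each barrier is counted from the separated molecules. Zero-point and thermal terms come from a frequency calculation at B3LYP-D3(BJ)/def2-SVP, at 298.15 K.

The barrier of the first reaction, kind by kind, in kcal/mol: 65.7 (electronic energy), 64.9 (with zero-point energy), 64.3 (enthalpy), 77.1 (free energy, harmonic, 1 atm), 75.4 (free energy, low modes after Grimme, 1 M).

For the second reaction, in kcal/mol: 65.6 in electronic energy, 64.9 with zero-point energy, 64.6 as an enthalpy, 75.2 as a free energy (harmonic, 1 atm), 73.8 as a free energy (low modes after Grimme, 1 M).

Moving the standard state from 1 atm to 1 M lowers both free-energy barriers by 1.9 kcal/mol at 298.15 K (RT ln 24.46): in each reaction two molecules become one saddle point. What is left of the last step once the standard state is set aside, +0.2 in the first reaction and +0.5 kcal/mol in the second, is the low modes' treatment after Grimme.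

In electronic energy the two barriers lie within 1.0 kcal/mol of each other; in free energy (low modes after Grimme, 1 M) the first reaction's is the higher by 1.6 kcal/mol. Zero-point energy gives -0.1, the step to enthalpy -0.3, the step to free energy +2.2 and the last step -0.3 kcal/mol to the first reaction's barrier less the second's: in sum +1.5 kcal/mol, from +0.1 kcal/mol in electronic energy to +1.6 kcal/mol in free energy (low modes after Grimme, 1 M); a plus raises the first reaction's barrier against the second's. No other step moves the gap as far as the step to free energy does; in 42 of every 100 pairs of this kind (a hydrogen at the changing bonds in one reaction alone; both from two molecules to one) chosen as this one is, computed alike, in which one step leads at all, the same step leads. From enthalpy to free energy (harmonic, 1 atm) the first reaction's barrier shifts by +12.8 and the second reaction's by +10.6 kcal/mol; 2.2 kcal/mol lies between the two steps, and the higher one is the first reaction's. The first reaction's step from enthalpy to free energy (harmonic, 1 atm), +12.8 kcal/mol, by its parts: +10.8 from translation, +5.5 from rotation, -3.5 kcal/mol from vibrations. Of the second reaction's step of +10.6 kcal/mol from enthalpy to free energy (harmonic, 1 atm), translation gives +10.6, rotation +4.4, the vibrations -4.4 kcal/mol. 1.3 kcal/mol from the motion of whole molecules (translation and rotation) and, the same way, 0.9 kcal/mol from the vibrations make up the gap between the two steps; in 82 of 100 pairs of this kind in which this step leads the larger of the two differences comes from the motion of whole molecules. This pair's two zero-point steps are about the same; in 67 of 100 pairs of this kind the zero-point step is the lower where a hydrogen is among the atoms whose bonds form or break; this share is counted over all pairs of the kind, and asks only which zero-point step is the lower.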